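Look at this reaction with me: `[CH:1]#[N+:6][S-:5].CC(C)C(=O)[CH:3]=[CH2:7]>>CC(C)C(=O)[C@@H:3]1[CH:1]=[N:6][S:5][CH2:7]1`. As drawn, from left to right, this step is a 1,3-dipolar cycloaddition of a nitrile sulfide to an alkene.

Two bonds have to be made, C1-C3 and S5-C7, and no bond has to break outright. Two other bonds change their order: C1-N6 is drawn triple on the left and double on the right, and C3-C7 drops to a single bond.

What are you holding in each hand? On the left you have the nitrile sulfide, a chain of three heavy atoms, C1, N6 and S5. C1 carries one hydrogen and its triple bond to N6. N6 bears a formal plus charge and S5 a formal minus charge, and S5 has N6 as its one neighbour. The other molecule is a ketone, with a vinyl group on one side of the carbonyl and an isopropyl group on the other.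

Which atom of that vinyl group is which? C3 is the carbon attached to the carbonyl carbon, and it carries one hydrogen. C7 is the methylene end, with two hydrogens.

How do the two molecules join? Read the labels: C1 pairs with C3, and S5 pairs with C7. The carbon bearing the carbonyl group goes to the nitrile carbon, and the methylene end goes to sulfur.

What stands on the right of the arrow? A new five-membered ring of C3, C1, N6, S5 and C7, with the formal charges gone. C1 and N6 share the double bond, and C3 is a stereocentre carrying the acyl group and its hydrogen.

Geometries from B3LYP-D3(BJ)/def2-SVP; on them electronic energies in the gas phase, barriers from the complex of the two partners. The two molecules first bind to a complex that lies 7.8 kcal/mol below them at B3LYP-D3(BJ)/def2-SVP; from the separated molecules the saddle point stands at 0.1 kcal/mol: the barriers here count from the complex, where the climb starts. The depth of the complex is no sharp number here: in a double-zeta basis close partners borrow each other's basis functions, and that lowers both the complex and the transition state by a few kcal/mol against the separated molecules.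

This step's barrier is 7.9 kcal/mol at B3LYP-D3(BJ)/def2-SVP and 10.3 kcal/mol at ωB97M-V/def2-TZVP: it moves by +2.4 kcal/mol. Among the 667 steps of its class computed alike the median move is +2.8 kcal/mol; between +1.7 kcal/mol and +4.0 kcal/mol lie eight of ten: this step lies inside that span. A next step of this class computed alike: its barrier at B3LYP-D3(BJ)/def2-SVP plus the class's median, give or take 1.2 kcal/mol, is what to expect at ωB97M-V/def2-TZVP: it held in eight of ten or more of these steps. This step's own sum, 10.7 kcal/mol, misses its barrier at ωB97M-V/def2-TZVP by 0.4 kcal/mol: within the allowance; with nothing added the two barriers lie 2.4 kcal/mol apart; this step is itself among the 667 steps counted.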